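The reaction as drawn is `C[CH2:3][OH:9].Fc1cccc(C[CH:5]=[O:8])c1>>C[CH:3]=[O:9].Fc1cccc(C[CH2:5][OH:8])c1`. In the smaller partner, C3 carries a methyl group, H3 and the hydroxyl oxygen O9, and O9 carries H9. In the other partner, C5 is an aldehyde carbon. It is double-bonded to O8, and next to it stands a methylene group that links it to a benzene ring. The fluorine on that ring stands meta to the methylene group. On the other side of the arrow, C3 is a carbonyl carbon double-bonded to O9, C5 bears the former H3, and O8 bears the former H9.

The step drawn here, read from left to right, is an uncatalysed transfer of two hydrogens from an alcohol to a carbonyl group.

Two bonds form, H3-C5 and H9-O8, and two break, H3-C3 and O9-H9. C3-O9 gains double-bond character and C5-O8 drops to a single bond.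

The forecaster pictured both hydrogens travelling through one cyclic arrangement of C3, H3, C5, O8, H9 and O9, and it concluded that the step would run in one stage with no intermediate. The forecaster reasoned that one carbonyl group would be traded for another. It expected small effects from the fluorine and the methyl group, so it judged that the transition state would be central. The forecaster reasoned that the barrier would come from H3 passing between two carbons with no metal or acid to polarise them. It argued that the hop of H9 between two oxygens would be cheap, so H9-O8 should form earlier, with the passage of H3 to C5 lagging.

Now the path, and first the convention for its numbers. The setting, unless another is named: electronic energy, B3LYP-D3(BJ)/def2-SVP, the gas phase, with a barrier measured from the complex of the two partners. The bond orders are of Wiberg's kind, in the IAO basis.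

How many stages does the path have? The blind forecast that the path would run in one stage holds: the path has a single stage.

The atoms to watch are H3, between C3 and C5, and H9, between O9 and O8: at 51% of the stretch of the path in which the bonds change, the electronic energy at B3LYP-D3(BJ)/def2-SVP in the gas phase is 28.2 kcal/mol above the complex of the two partners, with H3-C5 at 1.36 Å (bond order 0.43), H9-O8 at 1.26 Å (0.36), H3-C3 at 1.33 Å (0.49), O9-H9 at 1.13 Å (0.51).

Where does the transition state lie? 53% of the stretch of the path in which the bonds change lies before the transition state. The blind forecast that the transition state would be central holds: early or late is judged here by the bond orders: on average the four forming and breaking bonds have come 49% of their way at the transition state (early under 40%, late over 60%), which makes it central; the place on the way, in per cent of the stretch, is a second measure.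

How high is that transition state? The calculation gives a 34.1 kcal/mol barrier above the complex of the two partners, in electronic energy at ωB97M-V/def2-TZVP//B3LYP-D3(BJ)/def2-SVP in the gas phase. The path's own barrier comes out as a 28.5 kcal/mol barrier above the complex of the two partners, in electronic energy at B3LYP-D3(BJ)/def2-SVP in the gas phase. The blind forecast of 34.0 kcal/mol for the barrier in electronic energy above the complex of the two partners at B3LYP-D3(BJ)/def2-SVP in the gas phase turned out 5.5 kcal/mol too high.

Do the bonds change together or one after the other? Along the path H3-C3 and O9-H9 change together. Concerning the sequence, the blind forecast that H9-O8 would change before H3-C5 along the path stays open: the calculation does not settle it.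

The bond to look at next is H3-C3: at 77% of the stretch of the path in which the bonds change, the electronic energy at B3LYP-D3(BJ)/def2-SVP in the gas phase is 15.2 kcal/mol above the complex of the two partners, with H3-C5 at 1.12 Å (bond order 0.83), H9-O8 at 0.99 Å (0.71), H3-C3 at 1.69 Å (0.11), O9-H9 at 1.48 Å (0.16).

At 77% of that stretch the path is not yet at its end: the energy there lies 19.2 kcal/mol above the minimum at the product end of the path. The step has a -4.0 kcal/mol reaction energy between the minima at the two ends of the path, in electronic energy at B3LYP-D3(BJ)/def2-SVP in the gas phase.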